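Start with what the forecaster could see: the structures, the bonds that change, the level and the medium; of the calculation's numbers it saw none. You have the same view in front of you: `c1ccc(-[c:4]2[n:11][cH:7][cH:10][n:5][n:6]2)cc1.CS[CH:9]=[CH2:8]>>CS[C@@H:9]1[C@:4]2(c3ccccc3)[N:11]=[CH:7][C@@H:10]([N:5]=[N:6]2)[CH2:8]1`. As drawn, from left to right, this step is a Diels-Alder reaction of an azine with an alkene. Partner A is `c1ccc(-[c:4]2[n:11][cH:7][cH:10][n:5][n:6]2)cc1`, which bears C4, N5, N6, C7, C10 and N11, and partner B is `[CH2:8]=[CH:9]SC`, which bears C8 and C9.

What can you read off the drawing? In partner A, C4 carries the phenyl group and is bonded to N6 and N11. C10 carries a hydrogen and is bonded to N5 and C7. In partner B, C9 carries the sulfur with its methyl group, and C8 is the methylene end. Two bonds form, C4-C9 and C10-C8, and N5 and N6 stay as a double-bonded bridge in the product.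

Which of the two new bonds should run ahead? The forecaster reasoned that the sulfur on C9 would push electron density into the alkene and make C8 the nucleophilic end. It reasoned that C10 would be the more accessible and more electrophilic terminus for C8. It expected the phenyl group on C4 to shield that carbon and delocalize charge. The forecaster concluded that C10-C8 would be fairly advanced at the saddle point and that C4-C9 would still be long.

And the height of the barrier? The forecaster judged that the ring would be a good electron acceptor and the sulfide a reasonable donor. It thought that sulfur would be a softer pi donor than oxygen or nitrogen and that the carbon bearing phenyl would add cost. The forecaster guessed a barrier above the complex by weighing the one pair against the other. It reasoned that C10-C8 would be well formed while C4-C9 would only be beginning. The forecaster concluded that the transition state would be central overall.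

Now to the calculation. What follows is electronic energy at ωB97M-V/def2-TZVP on geometries from B3LYP-D3(BJ)/def2-SVP in the gas phase wherever nothing else is named, with each barrier counted from the complex of the two partners. Where do the ends of the path lie? You find a reaction energy of -8.7 kcal/mol in electronic energy between the minima at the two ends of the path at ωB97M-V/def2-TZVP//B3LYP-D3(BJ)/def2-SVP in the gas phase. What does it take to reach the saddle point? The 21.3 kcal/mol of electronic energy to distort partner A, the 12.4 kcal/mol of electronic energy to distort partner B and the electronic interaction energy of -20.6 kcal/mol between them add up to the barrier of 13.1 kcal/mol in electronic energy above the separated molecules at B3LYP-D3(BJ)/def2-SVP in the gas phase. Of the two bills, the electronic distortion energy of partner B at B3LYP-D3(BJ)/def2-SVP in the gas phase, 12.4 kcal/mol, is smaller than that of partner A, 21.3 kcal/mol. Next comes the climb itself: the calculation arrives at a barrier of 26.5 kcal/mol in electronic energy above the complex of the two partners at ωB97M-V/def2-TZVP//B3LYP-D3(BJ)/def2-SVP in the gas phase. The blind forecast of 22.0 kcal/mol for the barrier in electronic energy above the complex of the two partners at ωB97M-V/def2-TZVP//B3LYP-D3(BJ)/def2-SVP in the gas phase was 4.5 kcal/mol too low.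

How far apart are the reacting atoms at that point? The optimised structure has a C4-C9 distance of 2.50 Å at the transition state. The forecast of 2.65 Å for C4-C9 was 0.15 Å too long, which counts as a hit. For the other new bond, the saddle point shows a C10-C8 distance of 1.91 Å. The forecast of 2.15 Å for C10-C8 was 0.24 Å too long. In the adduct you then find a C4-C9 distance of 1.59 Å at the product end of the path and a C10-C8 distance of 1.56 Å.

Now the look of the saddle point. By bond order is meant the Wiberg bond order in the IAO basis, by charge the IAO charge, at B3LYP-D3(BJ)/def2-SVP. Here you read a C4-C9 bond order of 0.22 at the transition state and a C10-C8 bond order of 0.54. Inside the ring of partner A stand an N6-N5 bond order of 1.61 and an N11-C7 bond order of 1.63. How far along is each new bond? C4-C9 has made 24% of its change in bond order, and C10-C8 has made 57% of its change in bond order. The two forming bonds have made 40% of their change in bond order on average. The blind forecast that the transition state would be central holds: the saddle point is central.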